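Exam question: given the step `C1C[C:8]([CH3:1])([N+:6](=[O:3])[O-:9])C1>>C1C[C:8](=[CH2:1])C1.[N:6](=[O:3])[OH:9]`, follow the bonds from the reactant end of the path to the product end and state where the transition state lies and how high it stands.

Three bonds are made or broken as drawn: H1-O9 forms, H1-C1 breaks and C8-N6 breaks. The reactant `C1C[C:8]([CH3:1])([N+:6](=[O:3])[O-:9])C1` holds a four-membered carbon ring. C8 is a member of that ring and carries two substituents: the methyl carbon C1, which bears H1, and the nitrogen N6 of the nitro group. N6 bears the two oxygens O3 and O9, with a formal positive charge on N6 and a formal negative charge on O9. H1 therefore has to pass from C1 to O9, and N6 has to leave C8. On the product side, `C1C[C:8](=[CH2:1])C1` keeps the ring and C1-C8 rises to a double bond, while `[N:6](=[O:3])[OH:9]` holds the former H1 on O9 and N6 carries no formal charge. The step drawn here, read from left to right, is a five-centre loss of nitrous acid from a nitroalkane.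

The atoms to watch are H1, O9, C1, C8 and N6. By bond order is meant the Wiberg bond order in the IAO basis. The setting, unless another is named: electronic energy, B3LYP-D3(BJ)/def2-SVP, the gas phase, with a barrier measured from the minimum at the reactant end of the path. Read the distances from H1 to O9 and to C1, and from C8 to N6. 2% of the way along the stretch of the path in which the bonds change, the electronic energy at B3LYP-D3(BJ)/def2-SVP in the gas phase lies 8.8 kcal/mol above the minimum at the reactant end of the path; H1-O9 measures 2.09 Å (bond order 0.02), H1-C1 measures 1.10 Å (0.93), C8-N6 measures 1.67 Å (0.76).

Where does the transition state lie? The transition state lies at 80% of the stretch of the path in which the bonds change. How high does it stand? The calculation gives a barrier that comes to 44.4 kcal/mol above the minimum at the reactant end of the path, in electronic energy at B3LYP-D3(BJ)/def2-SVP in the gas phase. Beside it stands a barrier that comes to 46.9 kcal/mol above the minimum at the reactant end of the path, in electronic energy at ωB97M-V/def2-TZVP//B3LYP-D3(BJ)/def2-SVP in the gas phase.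

How far have the three drawn bonds come there, taken as a group? At the transition state the three forming and breaking bonds stand, on average, at 62% of their change in bond order; under 40% counts as early and over 60% as late, so it is late; the per cent of the stretch measures something else, the place on the way. Which has come further at that point, C8-N6 or H1-O9? C8-N6 is further along than H1-O9 at the transition state. And C8-N6 or H1-C1? At the transition state, H1-C1 is less advanced than C8-N6.

At what share of the stretch does each of the three reach the midpoint of its change? C8-N6 reaches half of its change at 54% of the stretch of the path in which the bonds change, H1-C1 reaches half of its change at 78% of that stretch and H1-O9 reaches half of its change at 79% of that stretch. Do the two bonds at H1, H1-C1 and H1-O9, change together or one after the other? Along the path H1-C1 and H1-O9 change together. The path has a single stage.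

Now read H1 again, with its distances to O9 and C1, and the gap between C8 and N6. 97% of the way along the stretch of the path in which the bonds change, the electronic energy at B3LYP-D3(BJ)/def2-SVP in the gas phase lies 34.5 kcal/mol above the minimum at the reactant end of the path; H1-O9 measures 1.00 Å (bond order 0.73), H1-C1 measures 1.77 Å (0.10), C8-N6 measures 2.41 Å (0.04). From the point at 97% of that stretch the energy has 12.1 kcal/mol yet to fall to the minimum at the product end of the path. Next comes a 22.4 kcal/mol reaction energy between the minima at the two ends of the path, in electronic energy at B3LYP-D3(BJ)/def2-SVP in the gas phase.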